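The reaction as drawn is `C(c1c2OC(C)(C=Cc2c(OC)cc1)C)(/[CH:4]=[CH:6]/c1cn(C(C)C)c2ccccc21)=O.[cH:1]1[cH:5][cH:2][cH:8]o1>>O1C(C)(C)C=Cc2c(OC)ccc(C(=O)[C@@H:4]3[C@@H:6](c4cn(c5ccccc54)C(C)C)[C@@H:8]4O[C@H:1]3[CH:5]=[CH:2]4)c12`.

In the substrate, C4 and C6 are the two carbons of the alkene, and each bears one hydrogen. C4 also carries the ketone carbonyl, whose other side is a benzene ring with a methoxy group and a fused oxygen ring bearing two methyl groups. C6 carries an indole ring with an isopropyl group on its nitrogen. In the furan, C8 and C1 are the two carbons bonded to the oxygen, and each bears one hydrogen. C2 and C5 are the two carbons between them.

This is a Diels-Alder reaction.

Which bonds differ between the two sides? The labels pair C6 with C8 and C4 with C1, and C6-C8 and C4-C1 are the new bonds. C4-C6, C8-C2 and C5-C1 each drop to a single bond, and C2-C5 becomes a double bond. In the product the oxygen bridges C8 and C1, and a new carbon ring runs through C4, C6, C8, C2, C5 and C1. The ketone, the indole and the benzene ring appear unchanged on both sides. OrbMol v2 (a neural network potential) gave energies and geometries. The potential mimics ωB97M-V with def2-TZVPD. A small network taught on similar steps at the potential's target DFT level corrected both geometries and energies.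

Are the new bonds equally long at the saddle point? C4-C1 at the saddle point, 2.19 Å, is longer than C6-C8, 2.05 Å. Beside these stand a C6-C8 distance of 1.57 Å at the product end and a C4-C1 distance of 1.57 Å at the path's end.

Charges and Wiberg bond orders stem from GFN2-xTB. How much bonding do the two new contacts show at the saddle point? The transition state has C6-C8 with a bond order of 0.39 at the transition state and C4-C1 with a bond order of 0.30.

What of the bonds that were drawn double or single in the reactants and change their order? The alkene of the substrate shows C4-C6 with a bond order of 1.39 in the transition structure. The furan ring shows C8-C2 with a bond order of 1.29, C2-C5 with a bond order of 1.55 and C5-C1 with a bond order of 1.32.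

Which of the two molecules gives electrons to the other? The furan has given up electron density at the transition state, and the substrate has taken up electron density at the transition state.

How high does the barrier lie? Counting starts at the isolated molecules, in gas-phase electronic energy. For this step the calculation returns an activation barrier of 20.0 kcal/mol. One initial conformer stands behind the barrier.

And how do the two sides of the step compare? The product side stands at an energy of reaction of -10.1 kcal/mol, between the separate, relaxed molecules of both sides. The carbonyl group on the alkene lies away from the diene (exo), and the other approach is not told here.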